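I keep meeting several numbers for the barrier of one step, so which one is the barrier?

Let us start with the bonds in `COC(=O)C[C:1]#[N+:7][S-:5].Fc1cccc([CH:4]=[O:2])c1>>COC(=O)C[C:1]1=[N:7][S:5][O:2][C@@H:4]1c1cccc(F)c1`: C1-C4 and S5-O2 have to form. Look at the left side. In `COC(=O)C[C:1]#[N+:7][S-:5]`, C1 is triply bonded to N7, N7 carries a positive charge and S5 a negative one, and C1 also bears the chain that ends in the ester group. In `[O:2]=[CH:4]c1cccc(F)c1`, C4 is the aldehyde carbon, double-bonded to O2 and attached to the fluorinated benzene ring. Now the right side. C4-O2 drops to a single bond, and C1-N7 is drawn double. The ring runs from C1 to N7, S5, O2 and C4, and back to C1. The product `COC(=O)CC1=NSO[C@@H]1c1cccc(F)c1` has a five-membered ring, and its formal charges are gone.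

As drawn, from left to right, this step is a 1,3-dipolar cycloaddition of a nitrile sulfide to a carbonyl group. This way round is one of two ways in which these two partners could add; calculation alone does not settle which way such partners take in an experiment.

So there is one saddle point between these two ends, and your question splits into three smaller ones. How high does it stand? What happens to that height as we change the kind of energy? And what happens when we change the method, or the surroundings?

We need a convention before any number: the level is ωB97M-V/def2-TZVP//B3LYP-D3(BJ)/def2-SVP in the gas phase, the energies are given in electronic energy and a barrier is counted from the separated molecules, unless something else is named. On that footing, the step has a barrier that comes to 13.6 kcal/mol above the separated molecules, in electronic energy at ωB97M-V/def2-TZVP//B3LYP-D3(BJ)/def2-SVP in the gas phase.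

Think of that value as the bottom rung of a ladder, with the structures staying the same all the way up. The next rung is a barrier that comes to 14.7 kcal/mol above the separated molecules, in electronic energy with zero-point energy at ωB97M-V/def2-TZVP//B3LYP-D3(BJ)/def2-SVP in the gas phase. Above it stands a barrier that comes to 14.0 kcal/mol above the separated molecules, in enthalpy at ωB97M-V/def2-TZVP//B3LYP-D3(BJ)/def2-SVP in the gas phase. The same comparison made with the geometry's own method runs like this: going from electronic energy to enthalpy at B3LYP-D3(BJ)/def2-SVP in the gas phase moves the barrier, counted from the separated molecules, by 0.4 kcal/mol: the two values count as about the same. The next rung is a barrier that comes to 29.2 kcal/mol above the separated molecules, in free energy (harmonic, 1 atm) at ωB97M-V/def2-TZVP//B3LYP-D3(BJ)/def2-SVP in the gas phase. A different handling of the vibrations gives a barrier that comes to 29.9 kcal/mol above the separated molecules, in free energy (low modes after Grimme, 1 atm) at ωB97M-V/def2-TZVP//B3LYP-D3(BJ)/def2-SVP in the gas phase.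

One choice remains on this ladder. The standard state of a free energy is the fixed reference concentration of each dissolved species, or the fixed pressure of each gas, at which that free energy is quoted. Changing that reference gives a barrier that comes to 27.3 kcal/mol above the separated molecules, in free energy (harmonic, 1 M) at ωB97M-V/def2-TZVP//B3LYP-D3(BJ)/def2-SVP in the gas phase. With the other handling of the vibrations, the figure is a barrier that comes to 28.0 kcal/mol above the separated molecules, in free energy (low modes after Grimme, 1 M) at ωB97M-V/def2-TZVP//B3LYP-D3(BJ)/def2-SVP in the gas phase.

Now keep the geometries and change the method. Level after level on the same structures (the saddle point and the minima on both sides, from B3LYP-D3(BJ)/def2-SVP), the barrier in electronic energy above the separated molecules in the gas phase reads 9.0 kcal/mol at B3LYP-D3(BJ)/def2-SVP, 10.2 kcal/mol at B3LYP-D3(BJ)/6-31G(d), 16.2 kcal/mol at M06-2X/def2-TZVP, 11.1 kcal/mol at PBE0-D3(BJ)/def2-TZVP and 13.6 kcal/mol at ωB97M-V/def2-TZVP. Take the shifts one at a time. In electronic energy in the gas phase, the change from B3LYP-D3(BJ)/def2-SVP to B3LYP-D3(BJ)/6-31G(d)//B3LYP-D3(BJ)/def2-SVP raises the barrier, counted from the separated molecules, by 1.2 kcal/mol. In electronic energy in the gas phase, the change from B3LYP-D3(BJ)/def2-SVP to PBE0-D3(BJ)/def2-TZVP//B3LYP-D3(BJ)/def2-SVP raises the barrier, counted from the separated molecules, by 2.1 kcal/mol. In electronic energy in the gas phase, the change from B3LYP-D3(BJ)/def2-SVP to M06-2X/def2-TZVP//B3LYP-D3(BJ)/def2-SVP raises the barrier, counted from the separated molecules, by 7.2 kcal/mol.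

The surroundings come last, with two continuum models for each of two solvents. At B3LYP-D3(BJ)/def2-SVP, in electronic energy, a conductor-like polarizable continuum model of toluene in place of the gas phase raises the barrier, counted from the separated molecules, by 2.2 kcal/mol. At B3LYP-D3(BJ)/def2-SVP, in electronic energy, the SMD (solvation model based on density) continuum model of toluene in place of the gas phase raises the barrier, counted from the separated molecules, by 3.7 kcal/mol. At B3LYP-D3(BJ)/def2-SVP, in electronic energy, a conductor-like polarizable continuum model of acetonitrile in place of the gas phase raises the barrier, counted from the separated molecules, by 4.1 kcal/mol. At B3LYP-D3(BJ)/def2-SVP, in electronic energy, the SMD (solvation model based on density) continuum model of acetonitrile in place of the gas phase raises the barrier, counted from the separated molecules, by 4.5 kcal/mol.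

So whenever you quote this barrier, name its kind of energy, its zero, its method and its medium alongside it. And where does the step lead?

The step has a reaction energy that comes to -3.8 kcal/mol between the minima at the two ends of the path, in electronic energy at B3LYP-D3(BJ)/def2-SVP in the gas phase. It also has a reaction energy that comes to -17.3 kcal/mol between the minima at the two ends of the path, in electronic energy at ωB97M-V/def2-TZVP//B3LYP-D3(BJ)/def2-SVP in the gas phase.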